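`C[Si](C)(C)[N:4]=[N+:8]=[N-:9].CO[C:2]#[CH:3]`

Five atoms make up the ring in which the bonds change: N4, N8 and N9 of the nitrogen chain of `C[Si](C)(C)[N:4]=[N+:8]=[N-:9]`, and C2 and C3 of the carbon-carbon triple bond. Two bonds form, N4-C3 and N9-C2, and a five-membered ring closes, as the methoxy member shows in `C[Si](C)(C)[N:4]=[N+:8]=[N-:9].CO[C:2]#[CH:3]>>CO[c:2]1[n:9][n:8][n:4]([Si](C)(C)C)[cH:3]1`. N4-N8, N8-N9 and C3-C2 all stay in the ring, and no bond breaks. In all four members N4, the nitrogen that bears the trimethylsilyl group, bonds to C3, the carbon that carries hydrogen, while the terminal nitrogen N9 bonds to C2.

Three questions are open. How high is the barrier in each member? How far have the two new bonds come at the transition state? And which other quantity changes from member to member along with the barrier?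

The members differ only in the group on C2, one of the two carbons of the triple bond and thus an atom of the ring itself. In the methoxy member, `[CH:3]#[C:2]OC`, an oxygen is bonded directly to C2. In the methoxymethyl member, `[CH:3]#[C:2]COC`, and the hydroxymethyl member, `[CH:3]#[C:2]CO`, a methylene carbon stands between C2 and the oxygen. The methyl member, `C#CC`, has no oxygen at all. As drawn, then, the series falls into three groups.

The barriers come next. Throughout this discussion, the level is ωB97M-V/def2-TZVP//B3LYP-D3(BJ)/def2-SVP in the gas phase and the energies are given in electronic energy, unless something else is named; a barrier is counted from the separated molecules. In the calculation, in rising order of the barrier in electronic energy above the separated molecules at ωB97M-V/def2-TZVP//B3LYP-D3(BJ)/def2-SVP in the gas phase: the hydroxymethyl member, 20.1 kcal/mol, and the methoxymethyl member, 20.4 kcal/mol, about the same; the methyl member, 23.2 kcal/mol, and the methoxy member, 24.0 kcal/mol, about the same. The series spans a range of 3.9 kcal/mol between the lowest and the highest value of the barrier in electronic energy above the separated molecules at ωB97M-V/def2-TZVP//B3LYP-D3(BJ)/def2-SVP in the gas phase in the series.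

Now to the transition states themselves, for which the charges are IAO charges and the bond orders are of Wiberg's kind, in the IAO basis, at B3LYP-D3(BJ)/def2-SVP. Where on the path do they stand? The transition state is early in all four members.

Do the two new bonds come on at different paces? Take the member with oxygen directly on C2: N4-C3 stands at 24% of its change in bond order at the transition state of the methoxy member, and N9-C2 stands at 20% of its change in bond order. Accordingly, at the transition state of the methoxy member, N4-C3 and N9-C2 are about equally far along. The member without oxygen gives a parallel account: N4-C3 stands at 25% of its change in bond order at the transition state of the methyl member, and N9-C2 stands at 23% of its change in bond order. For this one too, N4-C3 and N9-C2 are about equally far along at the transition state of the methyl member. Turning to the two members with a methylene carbon between C2 and the oxygen, at the transition state of the methoxymethyl member, N4-C3 and N9-C2 are about equally far along, and at the transition state of the hydroxymethyl member, N4-C3 and N9-C2 are about equally far along.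

What of the length of the new bond to C3? The optimised structure of the methoxy member has an N4-C3 distance of 2.16 Å at the transition state of the methoxy member, and that of the methyl member has an N4-C3 distance of 2.15 Å at the transition state of the methyl member.

Now the reaction energies, taken between the two ends of the step. In the calculation, in rising order of the reaction energy in electronic energy between the separate, relaxed molecules of the two sides at ωB97M-V/def2-TZVP//B3LYP-D3(BJ)/def2-SVP in the gas phase: the methoxy member, -75.2 kcal/mol; the hydroxymethyl member, -69.4 kcal/mol, and the methoxymethyl member, -68.9 kcal/mol, about the same; the methyl member, -66.4 kcal/mol.

Does the reaction energy go along with the barrier here?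

Among the four members, in two of the four pairs that differ in both, the lower barrier in electronic energy above the separated molecules at ωB97M-V/def2-TZVP//B3LYP-D3(BJ)/def2-SVP in the gas phase goes with the lower reaction energy between the separate, relaxed molecules of the two sides, in the other two with the higher: the two do not go one way together.

Next comes the charge on C3, the ring carbon that carries hydrogen. In rising order of the charge on C3 at the transition state: the methoxy member, -0.28 e; the methyl member, -0.21 e, and the hydroxymethyl member, -0.20 e, and the methoxymethyl member, -0.20 e, about the same.

The charge on C2, the atom that bears the group that varies, is the last quantity to ask about. In rising order of the charge on C2 at the transition state: the hydroxymethyl member, -0.06 e, and the methoxymethyl member, -0.06 e, about the same; the methyl member, -0.03 e; the methoxy member, 0.11 e.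

Does the charge on C2 at the transition state go along with the barrier here?

Among the four members, in every pair that differs in both, the lower barrier in electronic energy above the separated molecules at ωB97M-V/def2-TZVP//B3LYP-D3(BJ)/def2-SVP in the gas phase goes with the more negative charge on C2 at the transition state.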